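`C[C:3]1=[C:5](c2cccc([N+](=O)[O-])c2)[CH2:4][C:1](=O)[O:2][CH2:6]1`

The bonds that have to be broken are C4-C1 and C6-O2, and no bond forms between atoms that were apart in the reactant. In the same step, C4-C5 rises to a double bond, C3-C6 rises to a double bond and O2-C1 rises to a double bond, while C5-C3 drops to a single bond.

The reactant is `C[C:3]1=[C:5](c2cccc([N+](=O)[O-])c2)[CH2:4][C:1](=O)[O:2][CH2:6]1`, a six-membered cyclic ester with one oxygen in the ring. Going round the ring from the ring oxygen O2, one meets the carbonyl carbon C1, the methylene carbon C4, the two alkene carbons C5 and C3, and the methylene carbon C6, which is bonded to O2. C1 carries the carbonyl oxygen. C3 carries a methyl group, and C5 carries a phenyl ring with a nitro group at the meta position. Both groups therefore sit directly on the ring's alkene carbons. C4 stands next to the aryl-bearing C5, and C6 stands next to the methyl-bearing C3. Each bond that breaks joins a methylene carbon to an atom of the ester group.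

Two molecules come out of the one ring. The ester group leaves as carbon dioxide, `O=[C:1]=[O:2]`, which holds C1, O2 and the carbonyl oxygen. The remaining four ring carbons make up the open-chain diene `C[C:3]([C:5](c1cccc([N+](=O)[O-])c1)=[CH2:4])=[CH2:6]`, with the chain running C6, C3, C5, C4. C6 and C4 are its two methylene ends, each with the two hydrogens it had in the ring. The methyl group stays on C3 and the aryl group stays on C5, so these two groups occupy the adjacent inner carbons of the diene. No hydrogen moves, and the nitro group remains at the meta position of the phenyl ring.

As drawn, this reaction is a retro-hetero-Diels-Alder loss of carbon dioxide from a 3,6-dihydro-2-pyranone to a diene; a card of that class is counted over 38 such reactions that we have computed ourselves, each with a path that joins its two ends; all of them start from a 3,6-dihydro-2-pyranone with groups at positions 4 and 5, and have an aryl or hetaryl group as their varied group; this reaction, of which the same holds, is not among them. The level is ωB97M-V/def2-TZVP//B3LYP-D3(BJ)/def2-SVP in the gas phase, the energies are electronic, and a barrier counts from the minimum at the reactant end of the path. On the card the middle eight tenths of the barriers run from 43.0 kcal/mol to 48.5 kcal/mol, around a median of 44.5 kcal/mol: that median is the estimate for this reaction. With each member left out in turn, the median of the others misses its barrier by 1.7 kcal/mol on the mean and comes within two kcal/mol for 71% of them. This reaction's calculated barrier is 44.5 kcal/mol. Against the card's middle eight tenths this barrier lies inside the span. The estimate came out exactly right, to the tenth; the card's mean error is 1.7 kcal/mol. At the saddle point, C4-C1: between 1.70 Å and 1.78 Å in eight of ten of the card's reactions, 1.75 Å in their median, which is the estimate, 1.72 Å in the calculation, 0.03 Å apart; C6-O2: between 2.17 Å and 2.25 Å in eight of ten of the card's reactions, 2.22 Å in their median, which is the estimate, 2.24 Å in the calculation, 0.02 Å apart. By how far its bonds have changed, this is a central transition state.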